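`C=C/[CH:9]=[N+:5](\C)[CH2-:6].c1coc([C:1]#[CH:2])n1`

Two bonds have to be made in this reaction, C9-C1 and C6-C2, and you can read both off the drawing: `C=C/[CH:9]=[N+:5](\C)[CH2-:6].c1coc([C:1]#[CH:2])n1>>C=C[C@@H:9]1[N:5](C)[CH2:6][CH:2]=[C:1]1c1ncco1`. Keep these labels in front of you the whole way. Take the left-hand molecule first, `C=C/[CH:9]=[N+:5](\C)[CH2-:6]`. N5 carries the formal positive charge and a methyl group, C6 is the methylene end with the formal negative charge, and C9 is double-bonded to N5 and carries the vinyl group. Now the right-hand molecule, `c1coc([C:1]#[CH:2])n1`. C1 and C2 are joined by a triple bond, C2 carries a hydrogen, and C1 carries the five-membered ring with its oxygen and nitrogen. So C6 meets C2, the carbon with the hydrogen, and C9 meets C1, the carbon with the ring. In the drawn product, C9, N5, C6, C2 and C1 make up a ring of five atoms. C9-N5 drops to a single bond there, and C1-C2 is drawn double. The vinyl group stays on C9, the methyl group stays on N5, and the five-membered ring with oxygen and nitrogen stays on C1.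

As drawn, from left to right, this step is a 1,3-dipolar cycloaddition of an azomethine ylide to an alkyne.

Three things are open for you on this path: the height of the barrier, the place of the transition state, and the order in which C9-C1 and C6-C2 change. You need two conventions. Here the level is B3LYP-D3(BJ)/def2-SVP in the gas phase, energies are told in electronic energy and a barrier is measured from the complex of the two partners, save where something else is named. Likewise, by bond order is meant the Wiberg bond order in the IAO basis, by charge the IAO charge.

Now follow the path from the reactant end with me. Start with the distances C9-C1 and C6-C2. 1% into the stretch of the path in which the bonds change, the electronic energy at B3LYP-D3(BJ)/def2-SVP in the gas phase stands at 1.9 kcal/mol above the complex of the two partners; C9-C1 is 2.89 Å long (bond order 0.05), C6-C2 is 2.69 Å long (0.10).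

How high is the transition state? The climb comes out as a 2.9 kcal/mol barrier in electronic energy above the complex of the two partners at B3LYP-D3(BJ)/def2-SVP in the gas phase. Beside it stands a 3.7 kcal/mol barrier in electronic energy above the complex of the two partners at ωB97M-V/def2-TZVP//B3LYP-D3(BJ)/def2-SVP in the gas phase.

Where does the transition state lie on the way? 17% of the stretch of the path in which the bonds change lies before the transition state. And how far have the forming bonds got there? At the transition state the two forming bonds stand, on average, at 15% of their change in bond order; under 40% counts as early and over 60% as late, so it is early; the per cent of the stretch measures something else, the place on the way.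

Do C9-C1 and C6-C2 change together or one after the other? Along the path C6-C2 changes before C9-C1. C6-C2 is half changed at 34% of the stretch of the path in which the bonds change, and C9-C1 is half changed at 66% of that stretch.

Check C9-C1 and C6-C2 again. 49% into the stretch of the path in which the bonds change, the electronic energy at B3LYP-D3(BJ)/def2-SVP in the gas phase stands at 12.0 kcal/mol below the complex of the two partners; C9-C1 is 2.49 Å long (bond order 0.32), C6-C2 is 1.74 Å long (0.81). The path goes on beyond the point at 49% of that stretch: the energy there is still 59.9 kcal/mol above the minimum at the product end of the path. The calculation gives a -71.9 kcal/mol reaction energy in electronic energy between the minima at the two ends of the path at B3LYP-D3(BJ)/def2-SVP in the gas phase.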